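Which groups sit on the reacting atoms? To name the two molecules, partner A is `COC(=O)[C:4](C#N)=[N+:6]=[N-:3]`, which bears N3, C4 and N6, and partner B is `[CH2:5]=[CH:1]OC(C)=O`, which bears C1 and C5. C4 carries a methyl ester group and a cyano group and is joined to N6, which is joined to the terminal N3. C1 bears the acetoxy oxygen, and C5 is an unsubstituted methylene end.

Which bonds have to change? C4-C5 forms and N3-C1 forms, so a ring closes through C4, N6, N3, C1 and C5. In the drawing C5-C1 and C4-N6 drop to single bonds.

What would one expect for the timing? The forecaster reasoned, mistakenly, that the ester and cyano groups make C4 the electrophilic end of its molecule; in such a diazo compound the carbon is the nucleophilic end and the terminal nitrogen the electrophilic one. It reasoned that the acetoxy oxygen feeds electron density toward C5. From this the forecaster concluded that the contact of C5 with C4 would be the leading one, and that the nitrogen-carbon contact would be the longer and weaker of the two at the saddle point.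

What would one expect for the height of the climb? The forecaster judged the pairing of the two molecules to be a favourable one. It thought that some conjugation in the ester and cyano groups would have to be given up and that the alkene would have to distort.

How long are the new bonds at the saddle point? The optimised structure has lengths of 2.20 Å for C4-C5 and 2.13 Å for N3-C1 at the transition state. For the carbon-carbon contact, the forecast of 2.22 Å for C4-C5 came out 0.02 Å too long, which counts as a hit. The forecast of 2.60 Å for N3-C1 came out 0.47 Å too long.

How far has each bond come? One convention is needed here: bond orders are Wiberg bond orders in the IAO basis and charges are IAO charges, at B3LYP-D3(BJ)/def2-SVP. By this count the bond order of C4-C5 at the transition state, 0.36, and that of N3-C1, 0.37, are about the same. Followed from one end to the other, along the path C4-C5 and N3-C1 change together, and the path runs in one stage. On the matter of sequence, the blind forecast that C4-C5 would be further along than N3-C1 at the transition state does not hold: N3-C1 and C4-C5 are about equally far along at the transition state.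

What does bending the two molecules into shape cost? Before any energy, the convention: the level is ωB97M-V/def2-TZVP//B3LYP-D3(BJ)/def2-SVP in the gas phase and the energies are given in enthalpy, unless something else is named; a barrier is counted from the separated molecules. In the calculation the electronic distortion energy of partner B at B3LYP-D3(BJ)/def2-SVP in the gas phase, 13.3 kcal/mol, is smaller than that of partner A, 26.5 kcal/mol. Against this stands an electronic interaction energy of -21.0 kcal/mol between the two distorted partners at the transition state at B3LYP-D3(BJ)/def2-SVP in the gas phase.

How high is the barrier? The computed climb is a barrier in enthalpy above the separated molecules at ωB97M-V/def2-TZVP//B3LYP-D3(BJ)/def2-SVP in the gas phase that comes to 23.9 kcal/mol. Set against that number, the blind forecast of 13.0 kcal/mol for the barrier in enthalpy above the separated molecules at ωB97M-V/def2-TZVP//B3LYP-D3(BJ)/def2-SVP in the gas phase came out 10.9 kcal/mol too low.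

Where does the step end? The ring product lies at a reaction energy of -26.9 kcal/mol in enthalpy between the separate, relaxed molecules of the two sides at ωB97M-V/def2-TZVP//B3LYP-D3(BJ)/def2-SVP in the gas phase.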